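A: On the left of `C=C[CH:7](C)[NH:1][CH:9](O)[CH2:5]C>>C=C/[C:7](C)=[NH+:1]\[CH-:9]O.C[CH3:5]`, C7 carries a vinyl group, a methyl group and H7, and it is bonded to N1. On the other side of N1 sits C9, which bears a hydroxyl group, a hydrogen and an ethyl group, attached through its methylene carbon C5. N1 itself still carries one hydrogen.

B: And on the right?

A: Two species. One is ethane. The other is a fragment drawn with a double bond from C7 to nitrogen, a formal positive charge on N1 and a formal negative charge on C9. The vinyl group stays on C7 on both sides, and the hydroxyl group stays on C9.

B: Which bonds have to change to get there?

A: C7-H7 breaks and C9-C5 breaks, while C5-H7 forms. H7 travels from C7 to C5, and C5 departs with its methyl group as the ethane.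

B: Those two carbons are not neighbours. C7 and C5 are linked through N1 and C9.

A: Yes, and the reasoning from the structures starts there.

B: What would one expect from the structures alone?

A: The forecaster reasoned that the hydrogen would have to cross a bent arrangement of atoms in place of a comfortable loop. It expected only small help from the vinyl group and from the hydroxyl group. The forecaster concluded that neither group would compensate for breaking a carbon-carbon bond and a carbon-hydrogen bond, and it guessed a value for the barrier from that.

B: And the position of the transition state?

A: The forecaster reasoned that the product would be much less stable than the reactant. It expected the transition state to resemble that product and so to lie late on the path.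

B: What about the sequence of events?

A: The forecaster judged the carbon-carbon bond between C9 and C5 to be the weakest link. It expected that bond to stretch before C5 could accept the hydrogen. Only then would H7 leave C7 and settle on C5. The forecaster pictured the end of that transfer as a second phase beyond the single saddle point, so it expected a path in two stages through one transition state.

B: Then let us walk the path. On what terms?

A: The level is B3LYP-D3(BJ)/def2-SVP in the gas phase and the energies are given in electronic energy, unless something else is named; a barrier is counted from the minimum at the reactant end of the path. The bond orders are of Wiberg's kind, in the IAO basis and the charges are IAO charges.

B: What is there to watch near the start of the stretch?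

A: Watch the atoms around H7 and C5. At 4% of the stretch of the path in which the bonds change the electronic energy at B3LYP-D3(BJ)/def2-SVP in the gas phase is 29.5 kcal/mol above the minimum at the reactant end of the path, with C5-H7 at 2.07 Å (bond order 0.02), C9-C5 at 1.86 Å (0.85), C7-H7 at 1.09 Å (0.89).

B: Where does the summit come?

A: The transition state comes at 65% of the stretch of the path in which the bonds change. The blind forecast that the transition state would be late does not hold: judged by how far the bond changes have come, the transition state is central.

B: How high is it?

A: The climb comes out as a 72.8 kcal/mol barrier in electronic energy above the minimum at the reactant end of the path at B3LYP-D3(BJ)/def2-SVP in the gas phase. Beside it stands an 82.5 kcal/mol barrier in electronic energy above the minimum at the reactant end of the path at ωB97M-V/def2-TZVP//B3LYP-D3(BJ)/def2-SVP in the gas phase. The blind forecast of 65.0 kcal/mol for the barrier in electronic energy above the minimum at the reactant end of the path at B3LYP-D3(BJ)/def2-SVP in the gas phase came out 7.8 kcal/mol too low.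

B: Do the two bonds to H7 change one after the other?

A: Along the path C7-H7 and C5-H7 change together. C7-H7 reaches half of its change at 65% of the stretch of the path in which the bonds change, and C5-H7 reaches half of its change at 66% of that stretch.

B: And C9-C5 against C5-H7?

A: The blind forecast that C9-C5 would change before C5-H7 along the path has the numbers leaning in its favour: the bond orders put C9-C5 ahead, though the lead is not wide enough on every measure for a firm call. As for the shape of the path, the forecast that the path would run in two stages does not hold: the path has a single stage.

B: What is there to see past the saddle point?

A: Look at the same three bonds once more. At 75% of the stretch of the path in which the bonds change the electronic energy at B3LYP-D3(BJ)/def2-SVP in the gas phase is 65.8 kcal/mol above the minimum at the reactant end of the path, with C5-H7 at 1.15 Å (bond order 0.78), C9-C5 at 2.44 Å (0.12), C7-H7 at 1.69 Å (0.17). At 75% of that stretch the path is not yet at its end: the energy there lies 30.5 kcal/mol above the minimum at the product end of the path. The calculation gives a 35.3 kcal/mol reaction energy in electronic energy between the minima at the two ends of the path at B3LYP-D3(BJ)/def2-SVP in the gas phase. With the geometries unchanged, a better level, ωB97M-V/def2-TZVP, gives this step a reaction energy of +47.4 kcal/mol.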